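In `CC[N-:9]/[N+:6](C)=[N:4]/C` an ethyl group sits on N9 and a methyl group on each of N6 and N4; in `CS[C:8]#[CH:3]` a methylthio group sits on C8 and a hydrogen on C3. The product side is one molecule, `CC[N:9]1[N:6](C)[N:4](C)[C:8](SC)=[CH:3]1`.

As drawn, from left to right, this step is a 1,3-dipolar cycloaddition of an azimine to an alkyne.

Where do the formal charges stand on the reactant side? N9 carries the negative charge and N6 the positive one, and N6 is joined to N4 by a double bond. The three nitrogens make an open chain with N6 at its centre and with N9 and N4 at its ends. The alkyne is neutral, with a triple bond between C8 and C3.

Which bonds are new on the product side? Two bonds form. N4-C8 joins the methyl-bearing end of the chain to the sulfur-bearing carbon, and N9-C3 joins the ethyl-bearing end to the carbon with the hydrogen. The product holds a ring of five atoms: N9, N6, N4, C8 and C3.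

What is gone from the reactant side? No bond between labelled atoms breaks. N4-N6 drops to a single bond. C8-C3 is a double bond in the product. The product is drawn with no formal charges.

Each reaction energy is the difference between the separate, relaxed molecules of the two sides: what the product side has, less what the reactant side has; the level is B3LYP-D3(BJ)/def2-SVP in the gas phase, for geometries and harmonic frequencies too; in this class two molecules become one; each species counts as an ideal gas at 1 atm, 298.15 K.

This step's reaction energy is -57.3 kcal/mol in electronic energy and -39.9 kcal/mol in free energy: a correction of +17.4 kcal/mol.

By itself the entropy term is +14.3 kcal/mol: of two molecules' translation and rotation only one molecule's is left in the product; zero-point energy and thermal enthalpy make up the other +3.1 kcal/mol of the correction.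

Whatever the class, over 22,021 computed steps in which two molecules become one, the largest with 28 non-hydrogen atoms, +18.1 kcal/mol is the median correction, and from +16.1 kcal/mol to +19.7 kcal/mol lie four in five; so a step of no known class is estimated by its electronic reaction energy plus 18.1 kcal/mol, with 2.0 kcal/mol as the margin. That count is mostly of cycloadditions, though, and a whole class of any kind can lie outside its margin, often at about 15 kcal/mol.

Among 413 counted steps of this class the median correction is +17.3 kcal/mol; +15.5 kcal/mol to +18.9 kcal/mol holds four in five; this step's own correction lies inside that range.

For a further step of the class: add 17.3 kcal/mol to its electronic reaction energy to obtain the one in free energy; margin 1.8 kcal/mol, as far as that range reaches from the median; such a margin covers the correction alone and says nothing of how accurate either reaction energy is.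

The coarser rule, worked on this step, gives -39.2 kcal/mol where the calculation has -39.9 kcal/mol: 0.7 kcal/mol apart, inside the coarser rule's margin of 2.0 kcal/mol.

The class's rule on this step: -57.3 kcal/mol plus 17.3 kcal/mol gives -40.0 kcal/mol, 0.1 kcal/mol from the computed -39.9 kcal/mol, inside the class's margin of 1.8 kcal/mol; on this step the class's rule is the closer of the two.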